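`C[CH2:6][CH2:8][CH:5](C)[CH3:1]`

Methyl groups sit on C6 and on C5, C5 also carries the methyl carbon C1, and the methylene carbon C8 links C6 to C5 in the reaction `C[CH2:6][CH2:8][CH:5](C)[CH3:1]>>C[CH:6]=[CH2:8].C[CH:5]=[CH2:1].[H][H]`. A class means here the same pattern of bonds that form, break or change their order, between the same elements; its members are steps of two public data sets, computed anew. The starting material, `C[CH2:6][CH2:8][CH:5](C)[CH3:1]`, is a saturated hydrocarbon of six carbons: an open chain of five with one methyl branch. It holds carbon and hydrogen alone, with single bonds throughout. C6 is a methylene carbon that bears a methyl group, the hydrogen H6 and a second hydrogen. C8 bears two hydrogens and stands between C6 and C5. C5 is the branch point: it bears one hydrogen, an unlabelled methyl group and the carbon C1, and it is bonded to C8. C1 is a methyl carbon, and H1 is one of its three hydrogens. The two named hydrogens therefore stand at opposite ends of the stretch of four carbons C6, C8, C5, C1. Three bonds break in this step: C6-H6, C1-H1 and C8-C5, the middle bond of that stretch. One bond forms, H6-H1, between the two hydrogens. C6-C8 rises to a double bond, and C5-C1 rises to a double bond. At the saddle point the reacting atoms C6, C8, C5, C1, H1 and H6 form a ring of six atoms. The one molecule comes apart into three: two molecules of propene, `C=CC` and `C=CC`, and molecular hydrogen, `[H][H]`. In one propene C6 bears the methyl group and C8 is the methylene end of the double bond; in the other C5 bears the methyl group and C1 is the methylene end. Gas phase, electronic energies, barriers from the minimum at the reactant end of the path; the geometries come from B3LYP-D3(BJ)/def2-SVP. This step's barrier is 92.1 kcal/mol at B3LYP/def2-SVP and 90.9 kcal/mol at B3LYP-D3(BJ)/def2-SVP: it moves by -1.2 kcal/mol. Among the 35 steps of its class computed alike the median move is -1.8 kcal/mol; between -2.5 kcal/mol and -1.2 kcal/mol lie eight of ten: this step lies at the upper edge of that span. The barrier at B3LYP/def2-SVP with the class's median added came within 0.7 kcal/mol of the barrier at B3LYP-D3(BJ)/def2-SVP in eight of ten or more of these steps: allow for as much on a next step of the class. On this step itself 92.1 kcal/mol with the median added gives 90.3 kcal/mol, 0.6 kcal/mol from the 90.9 kcal/mol at B3LYP-D3(BJ)/def2-SVP: within that allowance; without the median added the miss is 1.2 kcal/mol; this step is one of the 35 steps counted.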